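Student: When someone quotes "the barrier" for this cycloaddition, which number do they mean?

Tutor: Look at the drawn structures before any number. The dipole `[CH:6]#[N+:3][NH-:8]` carries only hydrogens on its two ends, the carbon C6 and the formally anionic nitrogen N8, with the formally cationic N3 between them. In the alkene `CC(C)O[CH:9]=[CH2:1]`, C9 bears the isopropoxy oxygen and C1 is a plain methylene end. C6-C9 forms and N8-C1 forms, and the reacting atoms make a ring of five atoms at the transition state. The product is `CC(C)O[C@H]1C=NNC1`.

The forecaster reasoned that an unsubstituted, poorly stabilised dipole should meet this alkene with an easy climb. It thought that joining the oxygen-bearing carbon to the dipole carbon was the poorer electronic pairing, and that this should add something to the climb. The forecaster argued that trading a pi bond and a high-energy dipole for two sigma bonds should release a great deal of energy.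

Now a convention is needed: the level is ωB97M-V/def2-TZVP//B3LYP-D3(BJ)/def2-SVP in the gas phase and the energies are given in electronic energy, unless something else is named; a barrier is counted from the separated molecules. On that footing the calculation finds a barrier of 12.8 kcal/mol in electronic energy above the separated molecules at ωB97M-V/def2-TZVP//B3LYP-D3(BJ)/def2-SVP in the gas phase. The blind forecast of 8.0 kcal/mol for the barrier in electronic energy above the separated molecules at ωB97M-V/def2-TZVP//B3LYP-D3(BJ)/def2-SVP in the gas phase was 4.8 kcal/mol too low. For the energy of the whole step, the blind forecast of -50.0 kcal/mol for the reaction energy in electronic energy between the separate, relaxed molecules of the two sides at ωB97M-V/def2-TZVP//B3LYP-D3(BJ)/def2-SVP in the gas phase was 12.3 kcal/mol too high.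

Next, change the kind of energy while keeping the same saddle point. Zero-point energy is the vibrational energy that a molecule keeps even in its lowest vibrational state. Including it yields a barrier of 13.9 kcal/mol in electronic energy with zero-point energy above the separated molecules at ωB97M-V/def2-TZVP//B3LYP-D3(BJ)/def2-SVP in the gas phase. The enthalpy version is a barrier of 13.3 kcal/mol in enthalpy above the separated molecules at ωB97M-V/def2-TZVP//B3LYP-D3(BJ)/def2-SVP in the gas phase. Then comes the free energy, where the computed value is a barrier of 25.1 kcal/mol in free energy (harmonic, 1 atm) above the separated molecules at ωB97M-V/def2-TZVP//B3LYP-D3(BJ)/def2-SVP in the gas phase. Treating the low modes differently gives a barrier of 25.8 kcal/mol in free energy (low modes after Grimme, 1 atm) above the separated molecules at ωB97M-V/def2-TZVP//B3LYP-D3(BJ)/def2-SVP in the gas phase. Changing the standard state as well leaves a barrier of 23.9 kcal/mol in free energy (low modes after Grimme, 1 M) above the separated molecules at ωB97M-V/def2-TZVP//B3LYP-D3(BJ)/def2-SVP in the gas phase.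

Finally, ask where the count starts. The two partners can form a complex on their way to the saddle point, and from there the same transition state shows a barrier of 17.3 kcal/mol in electronic energy above the complex of the two partners at ωB97M-V/def2-TZVP//B3LYP-D3(BJ)/def2-SVP in the gas phase.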